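`c1ccc([C:3]#[N+:4][CH2-:9])cc1.CC[C:7]#[CH:2]>>CC[C:7]1=[CH:2][C:3](c2ccccc2)=[N:4][CH2:9]1`

`c1ccc([C:3]#[N+:4][CH2-:9])cc1.CS[C:7]#[CH:2]>>CS[C:7]1=[CH:2][C:3](c2ccccc2)=[N:4][CH2:9]1`

The two reactions drawn here belong to one class: read from left to right, each is a 1,3-dipolar cycloaddition of a nitrile ylide to an alkyne.

The ethyl member and the methylthio member differ at one place: the alkyne carbon C7 carries an ethyl group in the ethyl member and a methylthio group, attached through its sulfur atom, in the methylthio member. The rest of the two drawings is the same. Both members start from one nitrile ylide, with a phenyl ring on C3, a triple bond from C3 to N4, a positive charge on N4, and a methylene carbon, C9, bonded to N4 and carrying a negative charge. The alkyne is terminal: C2 carries a hydrogen atom, and C7 is the carbon at the other end of the triple bond. In both members two bonds form, C3-C2 and C9-C7, and none breaks as drawn. C2-C7 drops to a double bond. The changed group sits directly on C7, an atom that gains a bond. Each product is a neutral five-membered ring of N4, C3, C2, C7 and C9, with a double bond from C3 to N4 and the phenyl ring on C3. C9 is a ring methylene carbon.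

Both media use one set of geometries, optimised in the gas phase; the numbers compared are electronic energies at B3LYP-D3(BJ)/def2-SVP; gaps of 1.0 kcal/mol or less are left uncalled; for either member a barrier is the height above the separated molecules.

In the gas phase, the ethyl member has a barrier of 7.0 kcal/mol and the methylthio member one of 2.0 kcal/mol: the methylthio member has the lower barrier, by 5.0 kcal/mol.

In a conductor-like polarizable continuum model of toluene the calculation gives 7.8 kcal/mol for the ethyl member and 2.7 kcal/mol for the methylthio member; the gap is 5.1 kcal/mol, and the lower barrier is the methylthio member's.

Going from the gas phase to the conductor-like model of toluene, the barrier of the ethyl member moves by +0.8 kcal/mol, that of the methylthio member by +0.7 kcal/mol; the methylthio member's barrier less the ethyl member's makes a gap of -5.0 kcal/mol before the change and of -5.1 kcal/mol after, a move of 0.1 kcal/mol.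

Over 164 counted pairs, made of 191 reactions of this class, the median size of a barrier's move is 1.0 kcal/mol, that of a gap's move 0.3 kcal/mol; 0.5 kcal/mol or less is the move of eight gaps in ten; where the gap is called in the gas phase, in 113 pairs, the order holds in the conductor-like model of toluene in 108, turns in none and is too close to call in 5; this pair is one of those counted.

As for a further pair of this class, the gap in the conductor-like model of toluene is usually found within 0.5 kcal/mol of the gap in the gas phase; a barrier by itself moves by 1.0 kcal/mol in the median, at least twice as far as a gap (0.3 kcal/mol); the 0.5 kcal/mol comes from the spread of the gaps' moves and says nothing of the error of the continuum model.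

Worked on this pair: a move of 0.1 kcal/mol, within the allowance of 0.5 kcal/mol; the methylthio member has the lower barrier in the gas phase and in the conductor-like model of toluene alike: the order holds.

How often such an estimate holds was counted on some computed cases of the class; for further cases it may hold less often.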